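`[CuH:3]<-1<-2(<-[P](C(C)C)(CC[P]1(C(C)C)C(C)C)C(C)C)<-[CH2:2]=[CH:4]2CN1CCN(CC1)c1nc(n[nH]1)N`

Same on both sides: the diphosphine stays on copper with its isopropyl groups and ethane bridge, and the side chain on C4 stays as it is, a methylene leading to a saturated ring with a pair of nitrogens, which carries an aromatic nitrogen ring with an amino group. Here is the step: `[CuH:3]<-1<-2(<-[P](C(C)C)(CC[P]1(C(C)C)C(C)C)C(C)C)<-[CH2:2]=[CH:4]2CN1CCN(CC1)c1nc(n[nH]1)N>>[Cu:3]<-1(<-[P](C(C)C)(C(C)C)CC[P]1(C(C)C)C(C)C)[CH2:2][CH2:4]CN1CCN(CC1)c1[nH]nc(n1)N`. What happens here is an insertion of an alkene into a copper-hydrogen bond that leaves copper on the end carbon. In the starting complex Cu3 holds bis(diisopropylphosphino)ethane, along with H3 and the side-on alkene C2-C4. In that alkene C2 is the end carbon, and C4 is the inner carbon carrying the side chain. By the drawing, C4-H3 forms while Cu3-H3 and Cu3-C4 break. In the end structure C2-C4 is a single bond, Cu3 sits on C2, and C4 carries the former H3, which makes the organic part an alkyl group on copper. OrbMol v2 (a neural network potential) provided both energies and geometries; the potential was trained to reproduce ωB97M-V/def2-TZVPD, and a small network, taught at that level on copper hydride insertions that leave copper on the inner carbon and on like steps at other metals, but on none that leave copper on the end carbon, corrected both geometries and energies. Now for what the drawing leaves open. Which way does the alkene add? The direction of addition was set by the drawing and not chosen by the calculation, and the direction that puts Cu3 on C4 is not covered here. Which spin state applies? All three points were treated as singlets. Was another group of the molecule tried? No other reactive group of the molecule was examined. Where does this step sit in the whole story? This is one step of the cycle, from a complex treated as already formed. What does copper do with its hold on H3 and C4 along the way? Cu3-H3 is 1.60 Å in the first minimum and 1.59 Å in the transition state, and Cu3-C4 is 2.15 Å in the first minimum and 2.07 Å in the transition structure. How does H3 sit on the carbon, and what happens to the alkene? C4-H3 is 1.68 Å in the transition state, and C4-C2 runs from 1.37 Å in the first minimum to 1.43 Å in the transition structure. What lengths do I have for the second minimum? Bond lengths at the end are not given, as too few were checked. Barriers count from the starting minimum, as gas-phase electronic energy. How tall is the climb? The path crosses a saddle point 10.0 kcal/mol above the start. A single starting conformer stands behind the barrier. Does the step run downhill? The second minimum sits 14.7 kcal/mol below the first, and that leaves a return barrier of 24.7 kcal/mol. Zero-point energy is missing from the electronic energies, while a hydrogen moves in this step.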